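Read off the drawing: the methoxymethyl member is `c1ccc([C:6]#[N+:5][S-:9])cc1.COC[C:1](C)=[CH2:3]>>COC[C@@:1]1(C)[S:9][N:5]=[C:6](c2ccccc2)[CH2:3]1` and the ethoxy member is `c1ccc([C:6]#[N+:5][S-:9])cc1.CCO[C:1](C)=[CH2:3]>>CCO[C@@:1]1(C)[S:9][N:5]=[C:6](c2ccccc2)[CH2:3]1`. Both use the same partner, `[S-:9][N+:5]#[C:6]c1ccccc1`, with S9 at one end of its chain and C6 at the other. C6 bonds to C3, the methylene end of the alkene, and S9 bonds to C1. C3-C1 drops to a single bond and N5-C6 drops from a triple to a double bond in the same step. The product `COC[C@]1(C)CC(c2ccccc2)=NS1` has a five-membered ring.

C3 is a bare methylene end in both alkenes, and C1 carries a methyl group in both. The one change sits on C1 itself, an atom that gains a bond. In the ethoxy member an oxygen stands directly on C1. In the methoxymethyl member a methylene stands on C1, and the oxygen sits on that methylene.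

The forecaster reasoned that the ethoxy oxygen would share its lone pair with the double bond and push electron density onto C3. It expected the positive character building at C1 to spread onto that oxygen. The forecaster thought the methylene in the other member would insulate its oxygen and leave a plain dialkyl alkene. The forecaster concluded that the ethoxy member would have the clearly lower barrier and that the gap would be plain to see.

What follows is electronic energy at ωB97M-V/def2-TZVP on geometries from B3LYP-D3(BJ)/def2-SVP in the gas phase, with each barrier counted from the separated molecules, wherever nothing else is named. The blind forecast that the ethoxy member would have the lower barrier does not hold: the barrier in electronic energy above the separated molecules at ωB97M-V/def2-TZVP//B3LYP-D3(BJ)/def2-SVP in the gas phase for the ethoxy member, 13.1 kcal/mol, is higher than that for the methoxymethyl member, 10.4 kcal/mol. On the size of the gap, the blind forecast of 4.0 kcal/mol for the gap by which the ethoxy member would lie below the other, both barriers taken in electronic energy above the separated molecules at ωB97M-V/def2-TZVP//B3LYP-D3(BJ)/def2-SVP in the gas phase, came out 6.7 kcal/mol too large. From one member to the other, the barrier in electronic energy above the separated molecules at ωB97M-V/def2-TZVP//B3LYP-D3(BJ)/def2-SVP in the gas phase of the methoxymethyl member lies 2.7 kcal/mol below that of the ethoxy member.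

Now each transition state, one bond at a time. The group sits on C1. The bond to ask about is S9-C1. S9-C1 at the transition state of the methoxymethyl member, 2.82 Å, is shorter than that bond at the transition state of the ethoxy member, 3.06 Å. Then C6-C3, at the methylene end. C6-C3 at the transition state of the ethoxy member, 2.17 Å, is shorter than that bond at the transition state of the methoxymethyl member, 2.24 Å.

Next, how far the bonds have come. Bond orders are Wiberg bond orders in the IAO basis, at B3LYP-D3(BJ)/def2-SVP. The mean share of their change in bond order that the two forming bonds have made at the transition state of the ethoxy member, 25%, and that at the transition state of the methoxymethyl member, 26%, are about the same. Placing both on the path, the transition state is early in both members. Then how evenly the two new bonds change. The synchronicity at the transition state of the ethoxy member, 0.70, is smaller than that at the transition state of the methoxymethyl member, 0.89. Now the end of the step, the ring itself. The reaction energy in electronic energy between the separate, relaxed molecules of the two sides at ωB97M-V/def2-TZVP//B3LYP-D3(BJ)/def2-SVP in the gas phase for the ethoxy member, -48.5 kcal/mol, is higher than that for the methoxymethyl member, -53.2 kcal/mol.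

Does the S9-C1 distance go along with the barrier here?

In this pair the lower barrier in electronic energy above the separated molecules at ωB97M-V/def2-TZVP//B3LYP-D3(BJ)/def2-SVP in the gas phase goes with the shorter S9-C1 distance at the transition state.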